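`CC(C)(C)[C@@H:7](C)[C:5](=O)[N:8]=[N+:9]=[N-:2]>>CC(C)(C)[C@@H:7](C)[N:8]=[C:5]=O.[N:9]#[N:2]`

`COC(=O)C[C@H:7](C)[C:5](=O)[N:8]=[N+:9]=[N-:2]>>COC(=O)C[C@H:7](C)[N:8]=[C:5]=O.[N:9]#[N:2]`

Read from left to right, both reactions drawn here are of one class: each is a Curtius rearrangement.

The single change between the two structures is one group on C7: a tert-butyl group in the tert-butyl member, a (methoxycarbonyl)methyl group in the (methoxycarbonyl)methyl member. Each molecule is an acyl azide. C7 is a stereocentre that carries a hydrogen, a methyl group, the varied group and the carbonyl carbon C5, and C5 holds the oxygen and the azide chain of N8, N9 and N2. In both reactions one bond forms, C7-N8, and two bonds break, C7-C5 and N8-N9. C5-N8 rises to a double bond, and N9-N2, drawn double in the azide, is drawn triple on the product side. The varied group is bonded directly to C7, the atom that gains one bond and loses another. The ester carbonyl of the (methoxycarbonyl)methyl group lies further off, separated from C7 by a methylene carbon. Each reaction gives two products: an isocyanate, in which N8 carries C7 and C5 carries the oxygen, and dinitrogen, built from N9 and N2. The isocyanate keeps the varied group, the methyl group and the hydrogen on C7.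

Each structure is the one optimised in the gas phase, with the solvent model added by a single-point calculation; every barrier below is an electronic energy at B3LYP-D3(BJ)/def2-SVP; gaps of 1.0 kcal/mol or less are left uncalled; for either member a barrier is the height above the reactant at its lowest located minimum.

The tert-butyl member's barrier stands at 33.9 kcal/mol and the (methoxycarbonyl)methyl member's at 36.1 kcal/mol in the gas phase: the tert-butyl member has the lower barrier, by 2.2 kcal/mol.

In a conductor-like polarizable continuum model of acetonitrile the barrier is 32.8 kcal/mol for the tert-butyl member and 35.2 kcal/mol for the (methoxycarbonyl)methyl member: the two lie 2.4 kcal/mol apart, and the tert-butyl member has the lower barrier.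

Set against the gas phase, the conductor-like model of acetonitrile moves the tert-butyl member's barrier by -1.1 kcal/mol and the (methoxycarbonyl)methyl member's by -0.9 kcal/mol; the (methoxycarbonyl)methyl member's barrier less the tert-butyl member's makes a gap of +2.2 kcal/mol before the change and of +2.4 kcal/mol after, a move of 0.2 kcal/mol.

Over 238 counted pairs, made of 183 reactions of this class, by size, the median move is 1.4 kcal/mol for a barrier and 0.3 kcal/mol for a gap, and eight gaps of ten move by 0.7 kcal/mol or less; where the gap is called in the gas phase, in 100 pairs, the order holds in the conductor-like model of acetonitrile in 85, turns in none and is too close to call in 15; the class's count takes in this pair too.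

If a further pair of this class is in question, the gap in the gas phase stands for the gap in the conductor-like model of acetonitrile, give or take 0.7 kcal/mol in eight cases of ten; the barriers themselves move at least twice as far: 1.4 kcal/mol in the median against 0.3 kcal/mol; these numbers leave aside how near the continuum model comes to the truth.

With 0.2 kcal/mol, the move of this pair's gap lies within the allowance of 0.7 kcal/mol; and the order stands: the lower barrier is the tert-butyl member's in the gas phase and in the conductor-like model of acetonitrile.

How often such an estimate holds was counted on some computed cases of the class; for further cases it may hold less often.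

Outside that comparison, on the same geometries, the more reliable ωB97M-V/def2-TZVP gives gas-phase barriers of 26.0 kcal/mol for the tert-butyl member and 27.8 kcal/mol for the (methoxycarbonyl)methyl member.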